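`[cH:1]1[cH:10][cH:2][n:8][n:6][cH:4]1.CCS[CH:9]=[CH2:5]`

I start with what sits on the reacting atoms. In the six-membered ring, C2 carries N8 and C4 carries N6. Those two nitrogens are bonded to each other. C1 and C10 complete the ring. On the alkene, C9 carries the sulfur of the ethylthio group. C5 is the methylene end, with no substituent. I write the step out: `[cH:1]1[cH:10][cH:2][n:8][n:6][cH:4]1.CCS[CH:9]=[CH2:5]>>CCS[C@@H:9]1[C@@H:4]2[CH:1]=[CH:10][C@@H:2]([N:8]=[N:6]2)[CH2:5]1`. As drawn, from left to right, this step is a Diels-Alder reaction of an azine with an alkene.

I count the bonds. Two bonds form, C2-C5 and C4-C9, and no bond is drawn as breaking. In the drawn product, N8-N6 and C1-C10 are double bonds, and C5-C9 has dropped from a double to a single bond.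

What would one expect from the structures alone? The forecaster reasoned that the two nitrogens would pull density out of the ring. It reasoned that the ethylthio group would push density into the alkene and make C5 the nucleophilic end. The forecaster expected C5 to reach toward C2, so that C2-C5 would change before C4-C9. It thought the sulfur would stabilize positive charge at C9 as C5 committed. The forecaster expected no intermediate, since the second bond should follow smoothly once the first was made. The path should run in one stage. The forecaster reasoned that the ring would keep its delocalization until both bonds had advanced. The forecaster inferred a central transition state and put a figure on the barrier.

Now I follow the path. The level is B3LYP-D3(BJ)/def2-SVP in the gas phase and the energies are given in electronic energy, unless something else is named; a barrier is counted from the complex of the two partners. By bond order is meant the Wiberg bond order in the IAO basis, by charge the IAO charge. I keep my eye on C2-C5 and C4-C9. 5% into the stretch of the path in which the bonds change, the electronic energy at B3LYP-D3(BJ)/def2-SVP in the gas phase stands at 13.8 kcal/mol above the complex of the two partners; C2-C5 is 2.51 Å long (bond order 0.07), C4-C9 is 2.72 Å long (0.04).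

Where does the transition state lie? The transition state lies at 51% of the stretch of the path in which the bonds change. I read C2-C5 and C4-C9 again at that point. 51% into the stretch of the path in which the bonds change, the electronic energy at B3LYP-D3(BJ)/def2-SVP in the gas phase stands at 30.2 kcal/mol above the complex of the two partners; C2-C5 is 1.97 Å long (bond order 0.51), C4-C9 is 2.31 Å long (0.33). At 51% of that stretch the path is not yet at its end: the energy there lies 29.8 kcal/mol above the minimum at the product end of the path. The step has a 0.4 kcal/mol reaction energy in electronic energy between the minima at the two ends of the path at B3LYP-D3(BJ)/def2-SVP in the gas phase.

How far have the two forming bonds come at the transition state? The blind forecast that the transition state would be central holds: the two forming bonds have made 44% of their change in bond order at the transition state, on average: by that measure (under 40% early, over 60% late) it is central; where it lies on the way, in per cent of the stretch, is another measure.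

Do C2-C5 and C4-C9 change together or one after the other? C2-C5 is half changed at 49% of the stretch of the path in which the bonds change; C4-C9 is half changed at 63% of that stretch. The blind forecast that C2-C5 would change before C4-C9 along the path has the numbers leaning its way: they put C2-C5 ahead, though not by enough on every measure for a firm call.

And how many stages does the path take? The forecast that the path would run in one stage holds: the path runs in one stage.

How high is the barrier, then? The calculation gives a barrier of 31.1 kcal/mol in electronic energy above the complex of the two partners at ωB97M-V/def2-TZVP//B3LYP-D3(BJ)/def2-SVP in the gas phase. The path itself has a barrier of 30.2 kcal/mol in electronic energy above the complex of the two partners at B3LYP-D3(BJ)/def2-SVP in the gas phase. The blind forecast of 28.0 kcal/mol for the barrier in electronic energy above the complex of the two partners at B3LYP-D3(BJ)/def2-SVP in the gas phase lies 2.2 kcal/mol under the calculated value. B3LYP-D3(BJ)/def2-SVP puts this step's reaction energy too high: on the same geometries ωB97M-V/def2-TZVP gives -6.4 kcal/mol. In electronic energy the step is therefore downhill, not uphill.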